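`C[C:3]1=[CH:2][CH:7]=[CH:4]C1.N#C[CH:9]=[CH2:6]`

Let me start with what is drawn. The five-membered ring partner has two reacting ends, C3 and C4, and the alkene `[CH2:6]=[CH:9]C#N` has two reacting ends, C6 and C9. C3 carries the group that varies. C4 carries a hydrogen. C2 stands next to C3, C7 stands next to C4, and C2 and C7 are joined to each other. The remaining ring atom is an unlabelled methylene that links C3 and C4. On the alkene, C9 carries a cyano group and C6 is a methylene end. That is my map of the reacting atoms, and I keep it.

Now the change itself. I write it out for the methyl member: `C[C:3]1=[CH:2][CH:7]=[CH:4]C1.N#C[CH:9]=[CH2:6]>>C[C@@:3]12C[C@@H:4]([CH:7]=[CH:2]1)[C@@H:9](C#N)[CH2:6]2`. All five members make the same changes. C3-C6 forms. C4-C9 forms. C2-C7 rises to a double bond. C3-C2 drops to a single bond, C7-C4 drops to a single bond, and C6-C9 drops to a single bond. In each member, the reacting atoms form a ring of six atoms at the transition state. The alkene stays the same throughout.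

What differs is one group, and it sits directly on a reacting atom. The ring partners are `C[C:3]1=[CH:2][CH:7]=[CH:4]C1` for methyl, `N#C[C:3]1=[CH:2][CH:7]=[CH:4]C1` for cyano, `Cl[C:3]1=[CH:2][CH:7]=[CH:4]C1` for chloro, `CC[C:3]1=[CH:2][CH:7]=[CH:4]C1` for ethyl and `CO[C:3]1=[CH:2][CH:7]=[CH:4]C1` for methoxy. I sort them by the atom bound to C3. Three members place carbon there. In the methyl and ethyl members, that carbon is saturated. In the cyano member, it is triple-bonded to nitrogen. The chloro member places chlorine on C3. The methoxy member places oxygen on C3, and that oxygen carries a methyl group. So I have three groupings by attached atom: carbon, chlorine and oxygen.

The questions are now clear to me. How high is the barrier in each member? Which other quantity changes from member to member along with it? I will take one quantity at a time and finish each before I touch the next.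

Barriers come first, and I need their terms. Barriers are counted from the separated molecules; unless something else is named they are given in electronic energy, in the gas phase, at ωB97M-V/def2-TZVP//B3LYP-D3(BJ)/def2-SVP. In the calculation, in rising order of the barrier in electronic energy above the separated molecules at ωB97M-V/def2-TZVP//B3LYP-D3(BJ)/def2-SVP in the gas phase: the ethyl member, 13.8 kcal/mol, and the methyl member, 13.9 kcal/mol, and the chloro member, 14.4 kcal/mol, and the methoxy member, 14.8 kcal/mol, about the same; the cyano member, 16.2 kcal/mol. Across the series, the computed values span a range of 2.4 kcal/mol between the lowest and the highest value of the barrier in electronic energy above the separated molecules at ωB97M-V/def2-TZVP//B3LYP-D3(BJ)/def2-SVP in the gas phase in the series. Beside it stands a range of 3.3 kcal/mol between the lowest and the highest value of the barrier in electronic energy above the separated molecules at B3LYP-D3(BJ)/def2-SVP in the gas phase in the series. I note both and move on.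

Next question: how much energy does each reaction release overall? Computed for the same five reactions, in rising order of the reaction energy in electronic energy between the separate, relaxed molecules of the two sides at ωB97M-V/def2-TZVP//B3LYP-D3(BJ)/def2-SVP in the gas phase: the chloro member, -32.7 kcal/mol; the ethyl member, -31.6 kcal/mol, and the methyl member, -31.6 kcal/mol, about the same; the methoxy member, -28.8 kcal/mol, and the cyano member, -28.2 kcal/mol, about the same. That order goes down beside the first one.

Now a distance. How close are C4 and C9 at each saddle point? For the optimised structures, in rising order of the length of C4-C9 at the transition state: the methoxy member, 2.25 Å, and the cyano member, 2.26 Å, about the same; the methyl member, 2.33 Å, and the ethyl member, 2.34 Å, and the chloro member, 2.35 Å, about the same. I leave that there.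

Now charge, and I fix the meaning of my terms. Charges are IAO charges and bond orders are Wiberg bond orders in the IAO basis, at B3LYP-D3(BJ)/def2-SVP. I begin with the atom that bears the varied group. Computed for that atom, in rising order of the charge on C3 at the transition state: the cyano member, -0.02 e; the chloro member, 0.01 e; the ethyl member, 0.05 e, and the methyl member, 0.05 e, about the same; the methoxy member, 0.23 e. Then I look at the methylene end that meets it. For that end, in rising order of the charge on C6 at the transition state: the methoxy member, -0.29 e; the ethyl member, -0.26 e, and the methyl member, -0.26 e, and the chloro member, -0.25 e, and the cyano member, -0.24 e, about the same. The other new bond joins C4 and C9, so I look at that pair too. In the calculation, the saddle point carries C4 with a charge of -0.09 e at the transition state of the cyano member and C9 with a charge of -0.20 e. Beside those stand C4 with a charge of -0.12 e at the transition state of the methoxy member and C9 with a charge of -0.20 e. That finishes the charges.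

How evenly do the two new bonds change? In rising order of the synchronicity at the transition state: the chloro member, 0.84, and the ethyl member, 0.84, and the methyl member, 0.84, about the same; the cyano member, 0.91, and the methoxy member, 0.92, about the same.

One question remains. Where on the path does each saddle point sit? I take three members in turn. On average the two forming bonds stand at 38% of their change in bond order at the transition state of the methyl member, and the transition state of the methyl member is early. On average the two forming bonds stand at 39% of their change in bond order at the transition state of the methoxy member, and the transition state of the methoxy member is early. On average the two forming bonds stand at 40% of their change in bond order at the transition state of the cyano member, and the transition state of the cyano member is central.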